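Which bonds have to be made and broken in `C[N:8]1[C:9](=[O:1])[C:5](=O)[CH:6]=[C:4]1C(F)(F)F>>C/[N:8]=[C:4](\C(F)(F)F)[CH:6]=[C:5]=O.[C-:9]#[O+:1]`?

As drawn, from left to right, this step is a loss of carbon monoxide from a pyrrole-2,3-dione to an imidoylketene.

What stands on the left? The reactant `C[N:8]1[C:9](=[O:1])[C:5](=O)[CH:6]=[C:4]1C(F)(F)F` is a five-membered ring of N8, C9, C5, C6 and C4. N8 carries a methyl group, C4 a trifluoromethyl group and C6 one hydrogen. C9 and C5 are neighbouring ring carbons, each with a doubly bonded oxygen, and the oxygen on C9 is O1. C4 and C6 are joined by a double bond.

Which bonds are gone? N8-C9 and C9-C5 break. These are the two ring bonds of C9, which leaves the ring with O1 as a molecule of its own.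

Which bonds are new? No bond forms between atoms that are apart in the reactant. N8-C4 rises to a double bond, C5-C6 rises to a double bond, and C6-C4 drops to a single bond. C9-O1, double in the reactant, is triple on the product side.

What stands on the right? The ketene `C/[N:8]=[C:4](/[CH:6]=[C:5]=O)C(F)(F)F` is an open chain running N8, C4, C6, C5 and ending in the oxygen on C5. The second product `[C-:9]#[O+:1]` has a formal negative charge on C9 and a formal positive charge on O1.

Only the level of the energy changes: the geometries are those of B3LYP-D3(BJ)/def2-SVP; each reaction energy is taken between the separate, relaxed molecules of the two sides; all energies are electronic energies in the gas phase.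

This step's reaction energy is 38.6 kcal/mol at B3LYP-D3(BJ)/def2-SVP and 28.5 kcal/mol at ωB97M-V/def2-TZVP; the shift is -10.1 kcal/mol.

Within the class, over 226 counted steps, the shift has a median of -10.5 kcal/mol, eight of ten from -11.2 kcal/mol to -9.6 kcal/mol; among those counted, this step lies inside that span.

With a further step of this class in hand, the reaction energy at ωB97M-V/def2-TZVP is estimated as the one at B3LYP-D3(BJ)/def2-SVP less 10.5 kcal/mol; the margin is 0.9 kcal/mol, as far as that span reaches from the median; such a margin covers the move from one level to the other and says nothing of the error left at the second.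

For this step the rule yields 38.6 kcal/mol less 10.5 kcal/mol, that is 28.1 kcal/mol; at ωB97M-V/def2-TZVP the calculation gives 28.5 kcal/mol, 0.4 kcal/mol away, inside the margin.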